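Both paths set out from the same molecule, `c1coc(/[CH:7]=[CH:2]\[CH2:3][O:9][CH:1]=[CH2:4])n1`, and arrive at the same molecule, `c1coc([C@@H:7]([CH2:4][CH:1]=[O:9])[CH:2]=[CH2:3])n1`; the whole change is written `c1coc(/[CH:7]=[CH:2]\[CH2:3][O:9][CH:1]=[CH2:4])n1>>c1coc([C@@H:7]([CH2:4][CH:1]=[O:9])[CH:2]=[CH2:3])n1`. The reactant holds a chain of six atoms that runs from the methylene end C4 through C1, O9, C3 and C2 to C7. C7 carries a five-membered ring with one nitrogen and one oxygen in it, and this ring stays as drawn on both sides of the arrow. Two carbon-carbon double bonds stand in the chain, C4-C1 at one end and C2-C7 at the other, and between them sits the oxygen O9, joined to C1 and to C3.

The two ends of the chain are the atoms that meet. C4-C7 forms, and O9-C3, the middle bond of the chain, breaks. One bond is thus made and one is lost, and the other four bonds of the chain change their order: C1-O9 rises to a double bond, C3-C2 rises to a double bond, C4-C1 drops to a single bond and C2-C7 drops to a single bond. Atom by atom, C4 goes from the methylene end of a double bond to a methylene group between C7 and C1, while C3 goes from a methylene group on oxygen to the methylene end of a new double bond. C1 ends as the carbon of an aldehyde group, and C7 ends with four different groups around it: hydrogen, the ring, C2 and C4.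

All of this is common to the two paths: the same atoms, the same six changing bonds, the same two end points. At the transition state the reacting atoms form a ring of six atoms on each path, and the paths go by the name of that ring's shape: one is the chair path, the other the boat path. Three questions stand open. How long are C4-C7 and O9-C3 at each transition state, and how far have they come? How high is each barrier? And what sets the two transition states apart?

By bond order is meant the Wiberg bond order in the IAO basis, at B3LYP-D3(BJ)/def2-SVP. Take the chair structure. The optimised saddle point has 2.39 Å for C4-C7 and 1.99 Å for O9-C3 at the chair transition state. How far have these two bonds come? On average the two forming and breaking bonds stand at 44% of their change in bond order. Which of the two has gone further? At the chair transition state, O9-C3 is further along than C4-C7.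

The boat saddle point is built from the same six atoms and has 2.50 Å for C4-C7 and 2.08 Å for O9-C3 at the boat transition state. On average the two forming and breaking bonds stand at 47% of their change in bond order. On the same question of the two bonds, at the boat transition state, C4-C7 is less advanced than O9-C3. Where do the two saddle points stand between reactant and product? The transition state is central in both paths.

The energies come next. The level is ωB97M-V/def2-TZVP//B3LYP-D3(BJ)/def2-SVP in the gas phase and the energies are given in electronic energy, unless something else is named; a barrier is counted from the reactant at its lowest located minimum. With both structures in hand, from the chair path to the boat path the barrier in electronic energy above the reactant at its lowest located minimum at ωB97M-V/def2-TZVP//B3LYP-D3(BJ)/def2-SVP in the gas phase goes up by 6.0 kcal/mol, from 36.1 kcal/mol to 42.1 kcal/mol. In the calculation, the chair path is favoured over the boat path, of the paths computed. For the step as a whole, the reaction energy in electronic energy between the separate, relaxed molecules of the two sides at ωB97M-V/def2-TZVP//B3LYP-D3(BJ)/def2-SVP in the gas phase on the chair path, -13.5 kcal/mol, and that on the boat path, -13.5 kcal/mol, are about the same.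

What sets the two transition states apart? Start with the forming bond: C4-C7 at the chair transition state, 2.39 Å, is shorter than that bond at the boat transition state, 2.50 Å. The breaking bond comes next: O9-C3 at the boat transition state, 2.08 Å, is longer than that bond at the chair transition state, 1.99 Å. How do the shares of change in bond order compare? The mean share of their change in bond order that the two forming and breaking bonds have made at the chair transition state, 44%, and that at the boat transition state, 47%, are about the same. How evenly is the change spread over the bonds? The synchronicity at the chair transition state, 0.66, is larger than that at the boat transition state, 0.58. A second reading of the two barriers is on hand: the barrier in electronic energy above the reactant at its lowest located minimum at B3LYP-D3(BJ)/def2-SVP in the gas phase on the chair path, 29.8 kcal/mol, is lower than that on the boat path, 34.5 kcal/mol.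

Does the barrier go along with the O9-C3 distance at the transition state?

In this pair the lower barrier in electronic energy above the reactant at its lowest located minimum at ωB97M-V/def2-TZVP//B3LYP-D3(BJ)/def2-SVP in the gas phase goes with the shorter O9-C3 distance at the transition state.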